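The ketene `CC[CH:1]=[C:7]=O` carries an ethyl group and one hydrogen on C1, and C1 is doubly bonded to C7. C7 bears no hydrogen and holds a doubly bonded oxygen of its own. The aldehyde `COC(=O)OC[CH:2]=[O:3]` has C2 doubly bonded to O3, with one hydrogen on C2 and a methylene group that links C2 to a methyl carbonate. The carbonate group holds three oxygens, and none of them is a reacting atom. Each molecule brings a pair of reacting atoms: C1 and C7 from the ketene, C2 and O3 from the aldehyde.

The reaction as drawn is `CC[CH:1]=[C:7]=O.COC(=O)OC[CH:2]=[O:3]>>CC[C@@H:1]1[C:7](=O)[O:3][C@H:2]1COC(=O)OC`. Two bonds form, C1-C2 and C7-O3. C1-C7 drops to a single bond, and C2-O3 drops to a single bond. The drawn product is a lactone with a four-membered ring. Its ring oxygen comes from the aldehyde, and its ring carbonyl group comes from the ketene. The ethyl group stays on C1 and the carbonate-bearing methylene stays on C2, leaving each of these ring carbons with one hydrogen and one side chain.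

The fork lies in the relative configuration of those two ring carbons. The trans lactone path leads to `CC[C@@H]1C(=O)O[C@H]1COC(=O)OC`, and the cis lactone path leads to `CC[C@@H]1C(=O)O[C@@H]1COC(=O)OC`. Both paths make the same bonds and start from the same two molecules; they go by different names. What is open can be put as questions. How long are the two new bonds at each transition state? How high is each barrier? Does either path stand apart in energy?

For any talk of bond progress, bond orders are Wiberg bond orders in the IAO basis, at B3LYP-D3(BJ)/def2-SVP. Take the trans lactone path first: its optimised saddle point shows 2.28 Å for C1-C2 and 1.83 Å for C7-O3 at the transition state of the trans lactone path. The cis lactone path has its saddle point with 2.19 Å for C1-C2 and 1.91 Å for C7-O3 at the transition state of the cis lactone path.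

The next question is the height of these two saddle points. What follows is electronic energy at ωB97M-V/def2-TZVP on geometries from B3LYP-D3(BJ)/def2-SVP in the gas phase wherever nothing else is named, with each barrier counted from the separated molecules. Set side by side, the barrier in electronic energy above the separated molecules at ωB97M-V/def2-TZVP//B3LYP-D3(BJ)/def2-SVP in the gas phase on the trans lactone path, 21.5 kcal/mol, and that on the cis lactone path, 21.9 kcal/mol, are about the same. Expressed as a gap, the barrier in electronic energy above the separated molecules at ωB97M-V/def2-TZVP//B3LYP-D3(BJ)/def2-SVP in the gas phase of the cis lactone path and that of the trans lactone path lie 0.4 kcal/mol apart, which counts as about the same. As for the verdict, the trans lactone path and the cis lactone path lie too close to name a winner.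

What, then, sets the two saddle points apart in their geometry? One new bond joins the ethyl-bearing carbon to the aldehyde carbon. C1-C2 at the transition state of the cis lactone path, 2.19 Å, is shorter than that bond at the transition state of the trans lactone path, 2.28 Å. The other new bond joins the aldehyde oxygen to the ketene carbon that carries the carbonyl oxygen. C7-O3 at the transition state of the cis lactone path, 1.91 Å, is longer than that bond at the transition state of the trans lactone path, 1.83 Å.

How do the two new bonds stand relative to each other on the cis lactone path? C1-C2 and C7-O3 are about equally far along at the transition state of the cis lactone path. Where do the saddle points lie on the way from the starting molecules to the lactones? The transition state is early in both paths. The two paths are about the same in the mean share of their change in bond order that the two forming bonds have made and the synchronicity, all at the transition state.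

Do the two lactones differ as products? The reaction energy in electronic energy between the separate, relaxed molecules of the two sides at ωB97M-V/def2-TZVP//B3LYP-D3(BJ)/def2-SVP in the gas phase on the trans lactone path, -37.2 kcal/mol, is lower than that on the cis lactone path, -34.9 kcal/mol.

The same two saddle points carry a second pair of barriers. The calculation has a barrier on the trans lactone path of 17.1 kcal/mol in electronic energy above the separated molecules at B3LYP-D3(BJ)/def2-SVP in the gas phase. Beside it stands a barrier on the cis lactone path of 18.1 kcal/mol in electronic energy above the separated molecules at B3LYP-D3(BJ)/def2-SVP in the gas phase.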